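A: Take `C[N:9](C)[CH2:4][CH2:6][C:8](=O)O>>[CH2:6]=[CH2:4].C[N:9](C)[C:8](=O)O`. N9-C8 has to form, C6-C8 and C4-N9 have to break, and C4-C6 rises to a double bond.

B: So one molecule goes in and two come out. Where does each atom end up?

A: C4 and C6 leave as `C=C`. N9 keeps its two methyl groups and ends on C8, the carbon of the acid group, which gives `CN(C)C(=O)O`.

B: All of that in the same step? What does the saddle point look like?

A: Yes, this is one step. At the saddle point the reacting atoms N9, C4, C6 and C8 form a ring of four atoms. That structure and the minima on both sides were optimised at B3LYP-D3(BJ)/def2-SVP in the gas phase. Every other level is a single point on those geometries.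

B: Then the questions are plain. How high is the barrier at the level of the geometry? What do the other levels give for the same saddle point? How far apart do they lie?

A: Energies are given in electronic energy at B3LYP-D3(BJ)/def2-SVP in the gas phase, unless something else is named, and a barrier is counted from the minimum at the reactant end of the path. For the passage through that ring of four atoms, the calculation gives a barrier of 67.0 kcal/mol in electronic energy above the minimum at the reactant end of the path at B3LYP-D3(BJ)/def2-SVP in the gas phase.

B: And with the dispersion term left off, on the same basis set?

A: That single point comes to a barrier of 68.9 kcal/mol in electronic energy above the minimum at the reactant end of the path at B3LYP/def2-SVP//B3LYP-D3(BJ)/def2-SVP in the gas phase.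

B: And with another functional and another basis set?

A: There the saddle point stands at a barrier of 69.4 kcal/mol in electronic energy above the minimum at the reactant end of the path at ωB97M-V/def2-TZVP//B3LYP-D3(BJ)/def2-SVP in the gas phase.

B: Now the reaction energies, level by level in that same order.

A: The level of the geometry has a reaction energy in electronic energy between the minima at the two ends of the path at B3LYP-D3(BJ)/def2-SVP in the gas phase that comes to 7.6 kcal/mol. Next comes a reaction energy in electronic energy between the minima at the two ends of the path at B3LYP/def2-SVP//B3LYP-D3(BJ)/def2-SVP in the gas phase that comes to 7.0 kcal/mol. The third entry is a reaction energy in electronic energy between the minima at the two ends of the path at ωB97M-V/def2-TZVP//B3LYP-D3(BJ)/def2-SVP in the gas phase that comes to 9.3 kcal/mol.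

B: Back to the barrier, then, and to the shifts against the level of the geometry. What does the dispersion term do?

A: At B3LYP-D3(BJ)/def2-SVP, in electronic energy, the D3(BJ) dispersion term lowers the barrier, counted from the minimum at the reactant end of the path, by 1.9 kcal/mol.

B: And the change of functional and basis set?

A: Going from B3LYP-D3(BJ)/def2-SVP to ωB97M-V/def2-TZVP//B3LYP-D3(BJ)/def2-SVP, in electronic energy in the gas phase, raises the barrier, counted from the minimum at the reactant end of the path, by 2.4 kcal/mol.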